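`CC(C)O[C@H](C)[CH:5]=[O+:1][BH3-:9]`

A: Start at C5. It carries one hydrogen and is double-bonded to O1, and its other neighbour is a carbon that bears a methyl group and an isopropoxy group. O1 has a formal positive charge and a bond to B9. B9 has a formal negative charge and three hydrogens, H9 among them.

B: Show me the step, with the labels.

A: Here it is, with the labels on the reacting atoms: `CC(C)O[C@H](C)[CH:5]=[O+:1][BH3-:9]>>CC(C)O[C@H](C)[CH2:5][O:1][BH2:9]`. As drawn, from left to right, this step is a hydride shift from boron to carbon in the Lewis adduct of a borane and a carbonyl compound.

B: Name the bonds that change in the drawing.

A: H9-C5 forms and B9-H9 breaks. C5-O1 drops to a single bond. On the right, C5 carries two hydrogens, the former H9 being one of them, and B9 keeps the other two of its three. O1 is joined to C5 and B9 by single bonds, and neither O1 nor B9 has a formal charge left. The methyl and isopropoxy groups stand on both sides as drawn, on the same carbon.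

B: Fix the terms, then, for the numbers to come.

A: By bond order is meant the Wiberg bond order in the IAO basis. What follows is electronic energy at B3LYP-D3(BJ)/def2-SVP in the gas phase wherever nothing else is named, with each barrier counted from the minimum at the reactant end of the path.

B: Now the path from the reactant end. Where does the transition state lie?

A: The transition state lies at 5% of the stretch of the path in which the bonds change.

B: How far have H9-C5 and B9-H9 changed there, on average?

A: The two forming and breaking bonds have made 7% of their change in bond order at the transition state, on average: by that measure (under 40% early, over 60% late) it is early; where it lies on the way, in per cent of the stretch, is another measure.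

B: How high is that transition state above the reactant end?

A: The climb comes out as a barrier of 14.6 kcal/mol in electronic energy above the minimum at the reactant end of the path at B3LYP-D3(BJ)/def2-SVP in the gas phase. Beside it stands a barrier of 13.2 kcal/mol in electronic energy above the minimum at the reactant end of the path at ωB97M-V/def2-TZVP//B3LYP-D3(BJ)/def2-SVP in the gas phase.

B: Follow H9 from here. Where does it stand between B9 and C5?

A: Look at the two bonds to H9: at 24% of the stretch of the path in which the bonds change the electronic energy at B3LYP-D3(BJ)/def2-SVP in the gas phase is 13.0 kcal/mol above the minimum at the reactant end of the path, with H9-C5 at 1.80 Å (bond order 0.19), B9-H9 at 1.29 Å (0.71).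

B: And the same two bonds to H9 at a second point?

A: At 76% of the stretch of the path in which the bonds change the electronic energy at B3LYP-D3(BJ)/def2-SVP in the gas phase is 13.6 kcal/mol below the minimum at the reactant end of the path, with H9-C5 at 1.13 Å (bond order 0.81), B9-H9 at 1.78 Å (0.10). Note that the point at 76% of that stretch is not the path's end: its energy stands 25.6 kcal/mol above the minimum at the product end of the path. The calculation gives a -39.2 kcal/mol reaction energy in electronic energy between the minima at the two ends of the path at B3LYP-D3(BJ)/def2-SVP in the gas phase.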